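`C/[N:1]=[CH:6]/[CH:2]=[C:3](/c1ccc(C(F)(F)F)cc1)[CH3:8]>>C[NH:1]/[CH:6]=[CH:2]\[C:3](c1ccc(C(F)(F)F)cc1)=[CH2:8]`

`C/[N:1]=[CH:6]/[CH:2]=[C:3](/[N+](=O)[O-])[CH3:8]>>C[NH:1]/[CH:6]=[CH:2]\[C:3]([N+](=O)[O-])=[CH2:8]`

The pair shown is made of two reactions of a single class: each time, from left to right as drawn, a [1,5] sigmatropic shift of hydrogen from a methyl group, cis to the imine carbon and facing the lone pair of nitrogen, to the nitrogen of a 1-azadiene, giving a dienamine.

Note to self: one change separates the two structures, the group on C3. It is a 4-(trifluoromethyl)phenyl group in the 4-(trifluoromethyl)phenyl member and a nitro group in the nitro member.

Left-hand side, both members: an azadiene, built on the chain N1, C6, C2, C3. N1 carries a methyl group at its free end, and C3 carries the varied group plus C8, a methyl carbon with H8 among its hydrogens.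

Right-hand side, both members: a dienamine on the same chain. N1 holds the former H8, and C8 is now a methylene end.

Bonds, told once for both members. H8-N1 forms. H8-C8 breaks. C8-C3 rises to a double bond, and so does C2-C6. C3-C2 drops to a single bond, and so does C6-N1.

Now the varied group. On both sides it is bonded directly to C3, an atom whose bonds change: C3 stands in both C8-C3 and C3-C2. On the left-hand side the group's carbon neighbours on C3 are a doubly bonded C2 and a singly bonded C8; on the right-hand side these two have swapped their bond types. C2 and C8 are next to the atom that holds the group. C6 and N1 are further off, with N1 three bonds from C3 along the chain.

Neither the level nor the medium changes: each number is a reaction energy at B3LYP-D3(BJ)/def2-SVP in the gas phase; both reaction energies are defined alike: the difference between the reactant and the product, each at its lowest located minimum, with the left-hand side subtracted; the four numbers rest on the structures optimised at B3LYP-D3(BJ)/def2-SVP, on which the harmonic frequencies are computed at the same level; lower means more negative or less positive, and a lower member is named only where the two differ by more than 1.0 kcal/mol; a molecule's zero-point-corrected energy takes in, beside the electronic energy, the energy that its harmonic vibrations keep at absolute zero.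

In electronic energy, 2.0 kcal/mol is computed as the reaction energy of the 4-(trifluoromethyl)phenyl member, 2.7 kcal/mol as that of the nitro member; with a difference of 0.7 kcal/mol no lower member is named.

For the reaction energy in the zero-point-corrected energy the calculation returns 2.5 kcal/mol for the 4-(trifluoromethyl)phenyl member and 3.6 kcal/mol for the nitro member; the 4-(trifluoromethyl)phenyl member's reaction energy is the lower of the two, by 1.1 kcal/mol.

On paper, the nitro member's reaction forwards and the 4-(trifluoromethyl)phenyl member's backwards add up to an exchange, whose energy is the nitro member's reaction energy less the 4-(trifluoromethyl)phenyl member's.

Between electronic energy and the zero-point-corrected energy the shifts in reaction energy are +0.5 kcal/mol for the 4-(trifluoromethyl)phenyl member, +0.9 kcal/mol for the nitro member; the difference reads +0.7 kcal/mol in electronic energy and +1.1 kcal/mol in the zero-point-corrected energy and so changes by 0.4 kcal/mol.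

For 146 counted pairs from 120 reactions of the class, by size, reaction energies shift by 0.9 kcal/mol in the median and differences change by 0.1 kcal/mol; eight in ten differences change by no more than 0.3 kcal/mol; ranking is possible in electronic energy for 95 pairs: in the zero-point-corrected energy the ranking comes out the same in 88, opposite in none, too close to call in 7; the pairs counted for the class include this pair.

Looking ahead to the next pair of this class, take the difference in the zero-point-corrected energy to be its value in electronic energy: within 0.3 kcal/mol of that value eight times out of ten; in 88 of the 95 ranked pairs the lower member stays the same; a difference changes by 0.1 kcal/mol in the median, a reaction energy on its own shifts by 0.9 kcal/mol: at least twice as much; the counts compare one setting with the other and give no verdict on the harmonic treatment.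

Carried over unchanged, this pair's difference would be off by 0.4 kcal/mol, outside the 0.3 kcal/mol allowed; and a ranking is possible in the zero-point-corrected energy (the 4-(trifluoromethyl)phenyl member lower) but not in electronic energy.

How often such an estimate holds was counted on some computed cases of the class; for further cases it may hold less often.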